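`C/[CH:5]=[CH:1]\[NH2:9].C/[CH:3]=[N:2]\N`

Let us begin with the ring of six atoms at the saddle point, running C5, C1, N9, H9, N2, C3 and back to C5, and write the whole step beneath it: `C/[CH:5]=[CH:1]\[NH2:9].C/[CH:3]=[N:2]\N>>[H]/[N:9]=[CH:1]/[CH:5](C)[CH:3](C)[NH:2]N`. We read the left side atom by atom. C5 carries a methyl group and is doubly bonded to C1, and C1 carries the nitrogen N9. In the partner, C3 carries a methyl group and is doubly bonded to N2, and N2 carries a further nitrogen. Now we compare the two sides. C3-C5 forms and joins the two molecules. H9 moves across the ring: N9-H9 breaks and N2-H9 forms. C1-C5 drops to a single bond, N9-C1 rises to a double bond, and C3-N2 drops to a single bond.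

The saddle point and the minima on both sides come from one optimisation, at B3LYP-D3(BJ)/def2-SVP. We put two further levels on the board, M06-2X/def2-TZVP and then ωB97M-V/def2-TZVP, each as a single point on those structures. How high is the barrier to this reorganisation? And how far does that number differ from level to level?

We need a convention for the energies here: unless something else is named, an energy here is an electronic energy at B3LYP-D3(BJ)/def2-SVP in the gas phase, and a barrier is counted from the separated molecules. We take the shifts ahead of the barriers themselves. From the computed energies, in electronic energy in the gas phase, the change from B3LYP-D3(BJ)/def2-SVP to M06-2X/def2-TZVP//B3LYP-D3(BJ)/def2-SVP raises the barrier, counted from the separated molecules, by 6.5 kcal/mol. For the second single-point level, the calculation has it that in electronic energy in the gas phase, the change from B3LYP-D3(BJ)/def2-SVP to ωB97M-V/def2-TZVP//B3LYP-D3(BJ)/def2-SVP raises the barrier, counted from the separated molecules, by 7.4 kcal/mol.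

Now we write up the barriers themselves, in the same order of levels. In the calculation, keeping the structures of the saddle point and of the minima on both sides as B3LYP-D3(BJ)/def2-SVP gave them, the barrier in electronic energy above the separated molecules in the gas phase is 21.2 kcal/mol at B3LYP-D3(BJ)/def2-SVP, 27.7 kcal/mol at M06-2X/def2-TZVP and 28.6 kcal/mol at ωB97M-V/def2-TZVP.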